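Let us put the structure on the board, the 4-(dimethylamino)phenyl member first: `CN(C)c1ccc(C[S:6][O:1][CH2:9][C:8]#[CH:4])cc1>>CN(C)c1ccc(C[S@:6]([CH:4]=[C:8]=[CH2:9])=[O:1])cc1`. On the left, S6 carries O1 and a benzylic methylene, O1 carries the methylene C9, and C9 is joined to the alkyne carbon C8, whose triple bond ends at C4. Going across, C4-S6 forms and C9-O1 breaks, and the reacting atoms make a ring of five atoms at the transition state. The other member is `[CH:4]#[C:8][CH2:9][O:1][S:6]Cc1cccc(C(F)(F)F)c1`, with 3-(trifluoromethyl)phenyl in the same place. The one change sits on the aryl ring, and that ring hangs on the benzylic methylene of S6. It stands outside the reacting atoms, with one carbon between it and S6.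

The forecaster pictured sulfur giving electron density to C4 as it took on positive character. The forecaster reasoned that anything enriching sulfur should ease this step. The dimethylamino group was thought to push density toward sulfur, and the trifluoromethyl group was thought to pull it away. The forecaster expected the saturated methylene to damp both effects. The forecaster concluded that the dimethylamino member would have the lower barrier, and the forecaster guessed a figure for the gap.

For the energies we now need, barriers are counted from the reactant at its lowest located minimum; unless something else is named they are given in electronic energy, in the gas phase, at ωB97M-V/def2-TZVP//B3LYP-D3(BJ)/def2-SVP. The blind forecast that the 4-(dimethylamino)phenyl member would have the lower barrier holds: the barrier in electronic energy above the reactant at its lowest located minimum at ωB97M-V/def2-TZVP//B3LYP-D3(BJ)/def2-SVP in the gas phase for the 3-(trifluoromethyl)phenyl member, 24.2 kcal/mol, is higher than that for the 4-(dimethylamino)phenyl member, 21.2 kcal/mol. As to the size of the gap, the blind forecast of 1.2 kcal/mol for the gap by which the 4-(dimethylamino)phenyl member would lie below the other, both barriers taken in electronic energy above the reactant at its lowest located minimum at ωB97M-V/def2-TZVP//B3LYP-D3(BJ)/def2-SVP in the gas phase, came out 1.8 kcal/mol too small, which counts as a hit. Stated from one member to the other, the barrier in electronic energy above the reactant at its lowest located minimum at ωB97M-V/def2-TZVP//B3LYP-D3(BJ)/def2-SVP in the gas phase of the 4-(dimethylamino)phenyl member lies 3.0 kcal/mol below that of the 3-(trifluoromethyl)phenyl member.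

Now we go to the transition states, and we fix our terms at the board: by bond order is meant the Wiberg bond order in the IAO basis, by charge the IAO charge, at B3LYP-D3(BJ)/def2-SVP. We begin with the bond on the sulfur that bears the benzyl group, C4-S6, and set C9-O1 beside it. At the transition state of the 4-(dimethylamino)phenyl member, C9-O1 is less advanced than C4-S6, and C9-O1 and C4-S6 are about equally far along at the transition state of the 3-(trifluoromethyl)phenyl member. Taking the two bonds as a pair, the mean share of their change in bond order that the two forming and breaking bonds have made at the transition state of the 4-(dimethylamino)phenyl member, 51%, is larger than that at the transition state of the 3-(trifluoromethyl)phenyl member, 45%. We can also ask how evenly they change: the synchronicity at the transition state of the 4-(dimethylamino)phenyl member, 0.78, is smaller than that at the transition state of the 3-(trifluoromethyl)phenyl member, 0.96. On the position along the path, the transition state is central in both members.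

Where does the step end? In the calculation, the reaction energy in electronic energy between the separate, relaxed molecules of the two sides at ωB97M-V/def2-TZVP//B3LYP-D3(BJ)/def2-SVP in the gas phase for the 3-(trifluoromethyl)phenyl member, -4.9 kcal/mol, and that for the 4-(dimethylamino)phenyl member, -4.7 kcal/mol, are about the same. We also have barriers from the method used for the geometries: the barrier in electronic energy above the reactant at its lowest located minimum at B3LYP-D3(BJ)/def2-SVP in the gas phase for the 4-(dimethylamino)phenyl member, 20.9 kcal/mol, is lower than that for the 3-(trifluoromethyl)phenyl member, 22.0 kcal/mol.

Now we walk around the ring and read the charges, starting with the two carbons. The charge on C4 at the transition state of the 4-(dimethylamino)phenyl member, -0.28 e, is more negative than that at the transition state of the 3-(trifluoromethyl)phenyl member, -0.24 e, and the charge on C9 at the transition state of the 4-(dimethylamino)phenyl member, -0.10 e, is more positive than that at the transition state of the 3-(trifluoromethyl)phenyl member, -0.13 e. For the oxygen, the charge on O1 at the transition state of the 3-(trifluoromethyl)phenyl member, -0.63 e, and that at the transition state of the 4-(dimethylamino)phenyl member, -0.62 e, are about the same. That leaves the sulfur, the atom nearest the change. The charge on S6 at the transition state of the 3-(trifluoromethyl)phenyl member, 0.64 e, is more negative than that at the transition state of the 4-(dimethylamino)phenyl member, 0.69 e.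

Does the charge on S6 at the transition state go along with the barrier in this pair?

In this pair the lower barrier in electronic energy above the reactant at its lowest located minimum at ωB97M-V/def2-TZVP//B3LYP-D3(BJ)/def2-SVP in the gas phase goes with the more positive charge on S6 at the transition state.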